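Look at the groups in `C[Si](C)(C)[C:8]1=[CH:5][N:2](C)[C:9](=[O:6])[C:4]1=O>>C[Si](C)(C)[C:8](/[CH:5]=[N:2]/C)=[C:4]=O.[C-:9]#[O+:6]`. A methyl group stands on N2 and a trimethylsilyl group on C8. C9 and C4 each carry a carbonyl oxygen, side by side, and C5 bears one hydrogen. The reactant is a five-membered ring. What has to happen to it? N2-C9 breaks and C9-C4 breaks, and C9 leaves with O6 as carbon monoxide. The other four ring atoms stay behind as an open chain: N2-C5 rises to a double bond, C4-C8 rises to a double bond, and C8-C5 drops to a single bond.

The step drawn here, read from left to right, is a loss of carbon monoxide from a pyrrole-2,3-dione to an imidoylketene.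

What would you predict from the drawing alone? The forecaster reasoned that breaking two sigma bonds to one carbonyl carbon would be costly at the saddle point. It thought the adjacent carbonyl dipoles would favour fragmentation. The forecaster argued that silicon on C8 should stabilise the product side and ease the saddle point. The forecaster judged that the new pi bonds and the triple bond of carbon monoxide would roughly offset the two broken sigma bonds, and it expected the electronic surface to end uphill.

Now for numbers, and first the convention: energies are given in electronic energy at ωB97M-V/def2-TZVP//B3LYP-D3(BJ)/def2-SVP in the gas phase and a barrier is counted from the reactant at its lowest located minimum, unless something else is named. How high is the saddle point? The calculation places it at a 41.6 kcal/mol barrier in electronic energy above the reactant at its lowest located minimum at ωB97M-V/def2-TZVP//B3LYP-D3(BJ)/def2-SVP in the gas phase. The blind forecast of 36.0 kcal/mol for the barrier in electronic energy above the reactant at its lowest located minimum at ωB97M-V/def2-TZVP//B3LYP-D3(BJ)/def2-SVP in the gas phase came out 5.6 kcal/mol too low.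

Now change the kind of energy. Bring in the vibrations and you reach a 38.3 kcal/mol barrier in electronic energy with zero-point energy above the reactant at its lowest located minimum at ωB97M-V/def2-TZVP//B3LYP-D3(BJ)/def2-SVP in the gas phase. For enthalpy you get a 39.0 kcal/mol barrier in enthalpy above the reactant at its lowest located minimum at ωB97M-V/def2-TZVP//B3LYP-D3(BJ)/def2-SVP in the gas phase. The next kind brings a 36.6 kcal/mol barrier in free energy (harmonic, 1 atm) above the reactant at its lowest located minimum at ωB97M-V/def2-TZVP//B3LYP-D3(BJ)/def2-SVP in the gas phase. Switch the standard state and you read a 36.6 kcal/mol barrier in free energy (harmonic, 1 M) above the reactant at its lowest located minimum at ωB97M-V/def2-TZVP//B3LYP-D3(BJ)/def2-SVP in the gas phase.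

What does the treatment of low modes after Grimme do? It gives each vibration an entropy between that of a harmonic oscillator and that of a free rotor, the softer the vibration the closer to the rotor. With that treatment you get a 37.2 kcal/mol barrier in free energy (low modes after Grimme, 1 atm) above the reactant at its lowest located minimum at ωB97M-V/def2-TZVP//B3LYP-D3(BJ)/def2-SVP in the gas phase. At the second standard state comes a 37.2 kcal/mol barrier in free energy (low modes after Grimme, 1 M) above the reactant at its lowest located minimum at ωB97M-V/def2-TZVP//B3LYP-D3(BJ)/def2-SVP in the gas phase.

From where is the barrier counted? A second starting point gives a 41.6 kcal/mol barrier in electronic energy above the minimum at the reactant end of the path at ωB97M-V/def2-TZVP//B3LYP-D3(BJ)/def2-SVP in the gas phase.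

Where does the step lead? The path ends with a reaction energy of 23.1 kcal/mol in electronic energy between the minima at the two ends of the path at ωB97M-V/def2-TZVP//B3LYP-D3(BJ)/def2-SVP in the gas phase. Another count gives a reaction energy of 31.9 kcal/mol in electronic energy between the minima at the two ends of the path at B3LYP-D3(BJ)/def2-SVP in the gas phase. The calculation also finds a reaction energy of 22.4 kcal/mol in electronic energy between the separate, relaxed molecules of the two sides at ωB97M-V/def2-TZVP//B3LYP-D3(BJ)/def2-SVP in the gas phase. The blind forecast of 8.0 kcal/mol for the reaction energy in electronic energy between the separate, relaxed molecules of the two sides at ωB97M-V/def2-TZVP//B3LYP-D3(BJ)/def2-SVP in the gas phase came out 14.4 kcal/mol too low.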